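`COC(=O)[N-:5]/[N+:1](C)=[N:4]/C.N#CC[C:6]#[CH:2]`

The one change: the group on C6 of the triple bond is cyanomethyl in `C#CCC#N` and trifluoromethyl in `C#CC(F)(F)F`. The other reactant is the same in both, `C/N=[N+](\C)[N-]C(=O)OC`. With labels on, the two reactions are `COC(=O)[N-:5]/[N+:1](C)=[N:4]/C.N#CC[C:6]#[CH:2]>>COC(=O)[N:5]1[N:1](C)[N:4](C)[CH:2]=[C:6]1CC#N` and `COC(=O)[N-:5]/[N+:1](C)=[N:4]/C.FC(F)(F)[C:6]#[CH:2]>>COC(=O)[N:5]1[N:1](C)[N:4](C)[CH:2]=[C:6]1C(F)(F)F`.

Reading the drawings: two new bonds form, N4-C2 and N5-C6, so the product carries a ring of five atoms, N5, N1, N4, C2 and C6. N4-N1 drops to a single bond, and C2-C6 drops from a triple to a double bond. The methyl groups on N1 and N4 and the methoxycarbonyl group on N5 come along unchanged. Note where the swapped group sits: directly on C6, an atom that takes on a new bond, and one atom away from C2, the other carbon taking on a new bond.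

Three questions, then. What does the swap do to the barrier? Does it show up at N5-C6, the bond on the carbon carrying the group, and does N4-C2 move too? And where does each reaction end?

Start with the barrier. Here the level is ωB97M-V/def2-TZVP//B3LYP-D3(BJ)/def2-SVP in the gas phase, energies are told in electronic energy and a barrier is measured from the separated molecules, save where something else is named. The step comes with an 11.8 kcal/mol barrier in electronic energy above the separated molecules at ωB97M-V/def2-TZVP//B3LYP-D3(BJ)/def2-SVP in the gas phase for the cyanomethyl member. With the other group it comes with a 10.8 kcal/mol barrier in electronic energy above the separated molecules at ωB97M-V/def2-TZVP//B3LYP-D3(BJ)/def2-SVP in the gas phase for the trifluoromethyl member. Side by side, the barrier in electronic energy above the separated molecules at ωB97M-V/def2-TZVP//B3LYP-D3(BJ)/def2-SVP in the gas phase of the cyanomethyl member lies 1.1 kcal/mol above that of the trifluoromethyl member.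

Now the two saddle points. For the charges further down, bond orders are Wiberg bond orders in the IAO basis and charges are IAO charges, at B3LYP-D3(BJ)/def2-SVP. The group stands on C6. The bond to look at next is N5-C6. N5-C6 at the transition state of the trifluoromethyl member, 2.23 Å, is longer than that bond at the transition state of the cyanomethyl member, 2.17 Å. At the other end of the old triple bond sits N4-C2: N4-C2 at the transition state of the cyanomethyl member, 2.11 Å, is longer than that bond at the transition state of the trifluoromethyl member, 2.07 Å.

How do the two new bonds compare inside each structure? N5-C6 at the transition state of the cyanomethyl member, 2.17 Å, is longer than N4-C2, 2.11 Å, and at the transition state of the cyanomethyl member, N4-C2 and N5-C6 are about equally far along. With the other group, N5-C6 at the transition state of the trifluoromethyl member, 2.23 Å, is longer than N4-C2, 2.07 Å.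

Next, the two carbons that carry the bonds being made. On the substituted carbon, the charge on C6 at the transition state of the trifluoromethyl member, -0.09 e, is more negative than that at the transition state of the cyanomethyl member, 0.01 e. On its neighbour, the charge on C2 at the transition state of the trifluoromethyl member, -0.15 e, is more positive than that at the transition state of the cyanomethyl member, -0.21 e. For the two nitrogens at the other ends of these bonds: the two members are about the same in the charge on N4 and the charge on N5, all at the transition state.

Placed along the path, the transition state is early in both members. On the product side, the reaction energy in electronic energy between the separate, relaxed molecules of the two sides at ωB97M-V/def2-TZVP//B3LYP-D3(BJ)/def2-SVP in the gas phase for the cyanomethyl member, -67.7 kcal/mol, is lower than that for the trifluoromethyl member, -66.4 kcal/mol.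

Back to the barrier for a moment: the barrier in electronic energy above the separated molecules at B3LYP-D3(BJ)/def2-SVP in the gas phase for the trifluoromethyl member, 3.8 kcal/mol, and that for the cyanomethyl member, 4.7 kcal/mol, are about the same.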